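`C[N:5]1[C:1](=[O:7])[C:6](=[O:8])[CH:3]=[C:10]1c1ccc(C=O)cc1`

Start with the five-membered ring as drawn: N5, C1, C6, C3 and C10. N5 carries a methyl group. C1 and C6 are neighbouring carbonyl carbons, bearing O7 and O8. C1 sits between N5 and C6, C3 carries one hydrogen, and C10 carries a benzene ring with a formyl group at its para position. The reaction as drawn is `C[N:5]1[C:1](=[O:7])[C:6](=[O:8])[CH:3]=[C:10]1c1ccc(C=O)cc1>>C/[N:5]=[C:10](\c1ccc(C=O)cc1)[CH:3]=[C:6]=[O:8].[C-:1]#[O+:7]`. As drawn, from left to right, this step is a loss of carbon monoxide from a pyrrole-2,3-dione to an imidoylketene.

What can be read off this drawing? Two bonds break, N5-C1 and C1-C6, and C1 leaves with O7 as carbon monoxide. In the ring that remains open, N5-C10 rises to a double bond, C6-C3 rises to a double bond, and C3-C10 drops to a single bond; in the departing carbon monoxide, C1-O7 rises to a triple bond.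

The drawing leaves two things open. How high is the saddle point between these two sides, and what energy separates the sides? A sceptic adds a third question: how far does each answer differ from level to level? The saddle point and the minima on both sides were optimised at B3LYP-D3(BJ)/def2-SVP, and each further level is a single point on those geometries. Barriers are counted from the reactant at its lowest located minimum; unless something else is named they are given in electronic energy, in the gas phase, at B3LYP-D3(BJ)/def2-SVP. For the saddle point, the calculation finds a 45.0 kcal/mol barrier in electronic energy above the reactant at its lowest located minimum at B3LYP-D3(BJ)/def2-SVP in the gas phase. Between the two sides stands a reaction energy of 41.1 kcal/mol in electronic energy between the separate, relaxed molecules of the two sides at B3LYP-D3(BJ)/def2-SVP in the gas phase.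

What comes out on the same basis set once the dispersion term is left out? That level, B3LYP/def2-SVP, yields a 45.2 kcal/mol barrier in electronic energy above the reactant at its lowest located minimum at B3LYP/def2-SVP//B3LYP-D3(BJ)/def2-SVP in the gas phase. For the two sides it has a reaction energy of 37.7 kcal/mol in electronic energy between the separate, relaxed molecules of the two sides at B3LYP/def2-SVP//B3LYP-D3(BJ)/def2-SVP in the gas phase. Going from B3LYP-D3(BJ)/def2-SVP to B3LYP/def2-SVP//B3LYP-D3(BJ)/def2-SVP, in electronic energy in the gas phase, moves the barrier, counted from the reactant at its lowest located minimum, by 0.2 kcal/mol, which counts as about the same.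

And with another basis set under that same functional? On those geometries the answer is a 43.0 kcal/mol barrier in electronic energy above the reactant at its lowest located minimum at B3LYP/6-31G(d)//B3LYP-D3(BJ)/def2-SVP in the gas phase. The two sides stand at a reaction energy of 35.3 kcal/mol in electronic energy between the separate, relaxed molecules of the two sides at B3LYP/6-31G(d)//B3LYP-D3(BJ)/def2-SVP in the gas phase. Going from B3LYP-D3(BJ)/def2-SVP to B3LYP/6-31G(d)//B3LYP-D3(BJ)/def2-SVP, in electronic energy in the gas phase, lowers the barrier, counted from the reactant at its lowest located minimum, by 2.0 kcal/mol.

Two further functionals remain, sharing one basis set. What does M06-2X/6-311+G(d,p) give? On the same geometries it returns a 42.7 kcal/mol barrier in electronic energy above the reactant at its lowest located minimum at M06-2X/6-311+G(d,p)//B3LYP-D3(BJ)/def2-SVP in the gas phase. For the two sides it returns a reaction energy of 30.5 kcal/mol in electronic energy between the separate, relaxed molecules of the two sides at M06-2X/6-311+G(d,p)//B3LYP-D3(BJ)/def2-SVP in the gas phase. Going from B3LYP-D3(BJ)/def2-SVP to M06-2X/6-311+G(d,p)//B3LYP-D3(BJ)/def2-SVP, in electronic energy in the gas phase, lowers the barrier, counted from the reactant at its lowest located minimum, by 2.3 kcal/mol.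

That leaves ωB97X-D/6-311+G(d,p). On the same geometries it returns a 46.3 kcal/mol barrier in electronic energy above the reactant at its lowest located minimum at ωB97X-D/6-311+G(d,p)//B3LYP-D3(BJ)/def2-SVP in the gas phase. The two sides come out with a reaction energy of 34.5 kcal/mol in electronic energy between the separate, relaxed molecules of the two sides at ωB97X-D/6-311+G(d,p)//B3LYP-D3(BJ)/def2-SVP in the gas phase. Going from B3LYP-D3(BJ)/def2-SVP to ωB97X-D/6-311+G(d,p)//B3LYP-D3(BJ)/def2-SVP, in electronic energy in the gas phase, raises the barrier, counted from the reactant at its lowest located minimum, by 1.3 kcal/mol.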